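`[CH:3]#[N+:7][S-:9].COC[C:2](c1ncco1)=[O:4]`

The carbonyl carbon C2 of the ketone `COC[C:2](c1ncco1)=[O:4]` bears two groups: a methoxymethyl chain and an oxazole ring, attached through the ring carbon that stands between the ring nitrogen and the ring oxygen. Its partner is the nitrile sulfide `[CH:3]#[N+:7][S-:9]`, in which C3 bears one hydrogen and a triple bond to N7, and S9 is bonded to N7 at the other end of the chain. The drawing puts a formal positive charge on N7 and a formal negative charge on S9. The two molecules end as one, `COC[C@:2]1(c2ncco2)[CH:3]=[N:7][S:9][O:4]1`.

The step drawn here, read from left to right, is a 1,3-dipolar cycloaddition of a nitrile sulfide to a carbonyl group. This way round is one of two ways in which these two partners could add; calculation alone does not settle which way such partners take in an experiment.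

Two bonds are new on the product side. C3-C2 forms between the hydrogen-bearing carbon of the nitrile sulfide and the carbonyl carbon of the ketone. S9-O4 forms between the sulfur and the carbonyl oxygen. C2-O4 drops to a single bond, and C3-N7, drawn triple in the nitrile sulfide, is a double bond in the product. The new ring holds five atoms: two carbons, a nitrogen, a sulfur and an oxygen. Neither formal charge remains in the product. Of the two carbons that are joined, C3 bears one hydrogen as its only substituent, while C2 bears the chain and the oxazole ring. C2 is a stereocentre in the product, drawn with one configuration.

Both reaction energies are taken between the separate, relaxed molecules of the two sides, the reactant side's energy being taken off the product side's; a single level serves throughout, B3LYP-D3(BJ)/def2-SVP in the gas phase, for geometries and harmonic frequencies too; in this class two molecules become one; free energies are for ideal gases at 298.15 K, each species at 1 atm. A correction of +15.0 kcal/mol leads from this step's reaction energy of -15.7 kcal/mol in electronic energy to -0.7 kcal/mol in free energy. Two molecules end as one, so free motion has turned into vibration: the entropy term alone comes to +12.5 kcal/mol; the remaining +2.5 kcal/mol of the correction comes from zero-point energy and thermal enthalpy. Whatever the class, over 22,021 computed steps in which two molecules become one, the largest with 28 non-hydrogen atoms, the median correction is +18.1 kcal/mol, four in five from +16.1 kcal/mol to +19.7 kcal/mol; without a class to go by, the estimate is the electronic reaction energy plus 18.1 kcal/mol, give or take 2.0 kcal/mol. The margin is too narrow for some kinds of joining, though, whose correction is only about 15 kcal/mol. Counting this class alone, 63 steps give a median correction of +17.1 kcal/mol, four in five between +15.7 kcal/mol and +18.1 kcal/mol; this step lies under that range. Knowing the class sharpens the estimate: add 17.1 kcal/mol to the electronic reaction energy of a further step to reach the one in free energy, margin 1.4 kcal/mol (how far that range reaches from its median); a margin here is on the correction alone, not on the reaction energy's own accuracy. This step by the coarser rule: 2.4 kcal/mol, against -0.7 kcal/mol from the calculation, a gap of 3.1 kcal/mol, outside that rule's margin of 2.0 kcal/mol. The class's rule, worked likewise: -15.7 kcal/mol plus 17.1 kcal/mol gives 1.4 kcal/mol, 2.1 kcal/mol from the computed -0.7 kcal/mol, outside the class's margin of 1.4 kcal/mol; on this step the class's rule is the closer of the two. This step's electronic reaction energy is better taken from ωB97M-V/def2-TZVP, which on the same geometries gives -26.3 kcal/mol.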